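`CS[C@@]1(C)C[C@H:3]2[CH:5]=[N:7][C@:8]1(C)[N:6]=[N:1]2>>CS[C@@]1(C)C[CH:3]=[CH:5][N:7]=[C:8]1C.[N:1]#[N:6]`

`CC1(C)C[C@H:3]2[CH:5]=[N:7][C@:8]1(C)[N:6]=[N:1]2>>CC1(C)C[CH:3]=[CH:5][N:7]=[C:8]1C.[N:1]#[N:6]`

Read from left to right, both reactions drawn here are of one class: each is a retro-Diels-Alder loss of dinitrogen from the bridged adduct of an azine and an alkene or allene.

The methylthio member and the methyl member share one bicyclic skeleton. C3 and C8 are its bridgeheads, and three bridges join them: C5 and N7, linked by a carbon-nitrogen double bond; N1 and N6, linked by a nitrogen-nitrogen double bond; and a methylene carbon on C3 bonded to a quaternary ring carbon on C8. C8 bears a methyl group, and C3 bears a hydrogen. In both reactions the drawing shows two bonds breaking, C8-N6 and N1-C3, and no bond forming between atoms that were apart. N1 and N6 leave as dinitrogen, with N6-N1 becoming a triple bond. In the remaining ring, C3-C5 rises to a double bond, C5-N7 drops to a single bond, and C8-N7 rises to a double bond. The one change lies on the quaternary carbon: in the methylthio member it bears a methylthio group and a methyl group, in the methyl member two methyl groups. That carbon is bonded directly to C8, and the changed group therefore stands next to a reacting atom. Besides dinitrogen, each reaction gives a monocyclic product with six ring atoms, five carbons and one nitrogen, holding one carbon-carbon and one carbon-nitrogen double bond.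

Both members' barriers are counted from the reactant at its lowest located minimum; no structure is optimised anew in the solvent model: the geometries are the gas-phase ones; all barriers here are electronic energies from one level, B3LYP-D3(BJ)/def2-SVP; a gap is called only where it is larger than 1.0 kcal/mol. For the methylthio member the barrier in the gas phase is 5.7 kcal/mol, for the methyl member it is 6.8 kcal/mol; the methylthio member's is the lower by 1.1 kcal/mol. The barriers in a conductor-like polarizable continuum model of toluene are 6.6 kcal/mol for the methylthio member and 7.8 kcal/mol for the methyl member, a gap of 1.2 kcal/mol with the methylthio member as the lower. From the gas phase to the conductor-like model of toluene the methylthio member's barrier moves by +0.9 kcal/mol and the methyl member's by +1.0 kcal/mol; the gap, the methyl member's barrier less the methylthio member's, goes from +1.1 kcal/mol to +1.2 kcal/mol: a move of 0.1 kcal/mol. Taking the counted pairs of the class together, 416 pairs of 385 reactions, by size, the median move is 1.0 kcal/mol for a barrier and 0.1 kcal/mol for a gap, and eight gaps of ten move by 0.2 kcal/mol or less; the order that is called in the gas phase, in 71 pairs, stands in the conductor-like model of toluene in 58, is turned round in none and is too close to call in 13; the class's count takes in this pair too. For a further pair of this class, the gap in the gas phase stands for the gap in the conductor-like model of toluene, give or take 0.2 kcal/mol in eight cases of ten; the barriers themselves move at least twice as far: 1.0 kcal/mol in the median against 0.1 kcal/mol; the 0.2 kcal/mol comes from the spread of the gaps' moves and says nothing of the error of the continuum model. For this pair the gap's move is 0.1 kcal/mol: within the 0.2 kcal/mol that covers eight cases of ten; the order of the two holds, with the methylthio member the lower in the gas phase as in the conductor-like model of toluene.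

How often such an estimate holds was counted on some computed cases of the class; for further cases it may hold less often.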